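Which bonds have to be made and broken in `C[C@H:8](Br)[C:5](=[O:2])[CH:1]=[N+:3]=[N-:6]>>C[C@H:8](Br)[CH:1]=[C:5]=[O:2].[N:3]#[N:6]`?

The step drawn here, read from left to right, is a Wolff rearrangement. C8-C1 is the one bond to make; C8-C5 and C1-N3 are the two to break. On the left stands a single molecule, the diazo ketone `C[C@H:8](Br)[C:5](=[O:2])[CH:1]=[N+:3]=[N-:6]`. Its carbonyl carbon C5 links C8 to C1, and C1 bears one hydrogen and the diazo unit, with the formal plus charge on N3 and the formal minus charge on N6. C8 is a stereocentre bearing bromine and a methyl group. On the right stand two molecules. One is the ketene `C[C@H:8](Br)[CH:1]=[C:5]=[O:2]`, where C8 now hangs on C1 and C5 stands between C1 and O2; C5-C1 rises to a double bond. The other is molecular nitrogen `[N:3]#[N:6]`, made of N3 and N6 alone and uncharged; N3-N6 rises to a triple bond. The stereo mark at C8 is drawn alike on both sides, with C1 in the place that C5 has on the left.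

Both reaction energies are differences between the separate, relaxed molecules of the two sides, product side less reactant side; throughout this class one molecule becomes two; the geometries, the harmonic frequencies and the energies all come from one level, B3LYP-D3(BJ)/def2-SVP in the gas phase; each species counts as an ideal gas at 1 atm, 298.15 K. The correction of this step is -12.3 kcal/mol: its reaction energy is -23.4 kcal/mol in electronic energy and -35.7 kcal/mol in free energy. One molecule ends as two, so vibration has turned into free motion: the entropy term alone comes to -10.5 kcal/mol; zero-point energy and thermal enthalpy make up the other -1.8 kcal/mol of the correction. Leaving the class aside and counting all 8,144 computed steps in which one molecule becomes two, none larger than 24 non-hydrogen atoms, the corrections have their median at -15.1 kcal/mol; -17.1 kcal/mol to -13.3 kcal/mol holds four in five; where no class is known, take 15.1 kcal/mol off the electronic reaction energy and keep a margin of 2.0 kcal/mol. That margin comes from the steps counted, most of which lose a small molecule, and does not hold for every class: many steps that split a molecule take off about 18 kcal/mol. In this one class 110 steps are counted: median correction -12.7 kcal/mol, four fifths of them between -13.3 kcal/mol and -12.1 kcal/mol; this step lies inside that range. Knowing the class sharpens the estimate: take 12.7 kcal/mol off the electronic reaction energy of a further step to reach the one in free energy, margin 0.6 kcal/mol (how far that range reaches from its median); a margin here is on the correction alone, not on the reaction energy's own accuracy. For this step the coarser estimate is -38.5 kcal/mol, the computed value -35.7 kcal/mol: 2.8 kcal/mol away, outside the coarser rule's margin of 2.0 kcal/mol. Worked with the class's median, -23.4 kcal/mol less 12.7 kcal/mol comes to -36.1 kcal/mol, 0.4 kcal/mol from the computed -35.7 kcal/mol, inside the class's margin of 0.6 kcal/mol; of the two the class's rule lands nearer. This step's electronic reaction energy is better taken from ωB97M-V/def2-TZVP, which on the same geometries gives -34.3 kcal/mol.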